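Take the structures as drawn: `C/[N+:3]([O-:6])=[CH:1]/c1cccs1.NC(=O)[CH:7]=[CH2:9]>>C[N:3]1[O:6][CH2:9][C@@H:7](C(N)=O)[C@@H:1]1c1cccs1`. On the left, C1 carries a thiophene ring and is double-bonded to N3. N3 bears a methyl group and a formal positive charge, and O6, attached to N3, bears the formal negative charge. On the alkene, C7 carries the carbamoyl group, and C9 is a plain methylene end.

As drawn, from left to right, this step is a 1,3-dipolar cycloaddition of a nitrone to an alkene.

What has to change? C1-C7 and O6-C9 are the new bonds, so two bonds form. C1-N3 drops to a single bond, and C7-C9 drops to a single bond. The product holds a five-membered ring of N3, O6, C9, C7 and C1, with the carbamoyl group and the thiophene ring on neighbouring ring carbons.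

What shape does the calculation find for the passage? At the saddle point the reacting atoms form a ring of five atoms, and the shape is endo, with carbamoyl as the reference group, and that group's carbonyl is s-cis to the reacting C7-C9 double bond. This saddle point and the minima on both sides were optimised at B3LYP-D3(BJ)/def2-SVP, and every other level here is a single point on those geometries.

That leaves the questions a sceptic has to put. How high is the barrier at the level of the geometry? What do the single points give for this saddle point? And by how much, and in which direction, does each of them differ? For what comes next, here the level is B3LYP-D3(BJ)/def2-SVP in the gas phase, energies are told in electronic energy and a barrier is measured from the complex of the two partners, save where something else is named.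

At the geometry's own level, the calculation gives a 17.6 kcal/mol barrier above the complex of the two partners, in electronic energy at B3LYP-D3(BJ)/def2-SVP in the gas phase. A single point with a different basis set yields a 16.6 kcal/mol barrier above the complex of the two partners, in electronic energy at B3LYP-D3(BJ)/6-31G(d)//B3LYP-D3(BJ)/def2-SVP in the gas phase. Another functional with that basis set yields a 15.7 kcal/mol barrier above the complex of the two partners, in electronic energy at M06-2X/6-31G(d)//B3LYP-D3(BJ)/def2-SVP in the gas phase.

And what separates the two ends of the path? In the same order of levels, the calculation arrives at a reaction energy of -8.7 kcal/mol between the minima at the two ends of the path, in electronic energy at B3LYP-D3(BJ)/def2-SVP in the gas phase. Next stands a reaction energy of -10.8 kcal/mol between the minima at the two ends of the path, in electronic energy at B3LYP-D3(BJ)/6-31G(d)//B3LYP-D3(BJ)/def2-SVP in the gas phase. The third entry is a reaction energy of -21.2 kcal/mol between the minima at the two ends of the path, in electronic energy at M06-2X/6-31G(d)//B3LYP-D3(BJ)/def2-SVP in the gas phase.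

What, then, is the size of each shift in the barrier? Take the change of basis set to begin with: with B3LYP-D3(BJ)/def2-SVP as the reference, B3LYP-D3(BJ)/6-31G(d)//B3LYP-D3(BJ)/def2-SVP moves the barrier, counted from the complex of the two partners, by no more than 1.0 kcal/mol, in electronic energy in the gas phase: the two values count as about the same. Then comes the change of functional: with B3LYP-D3(BJ)/def2-SVP as the reference, M06-2X/6-31G(d)//B3LYP-D3(BJ)/def2-SVP gives a barrier, counted from the complex of the two partners, that is 1.9 kcal/mol lower, in electronic energy in the gas phase.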